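In the labelled reactant `O=[C:3]1[CH:5]=[C:9](C(F)(F)F)[C@@H:8]1c1ccoc1`, the four-membered ring holds C3, C5, C9 and C8. C3 carries the carbonyl oxygen, and C5 next to it carries a hydrogen. C9 carries the trifluoromethyl group. C8 carries a hydrogen and a furan ring, and it is bonded to both C9 and C3.

What changes between this ring and the open chain? The step as drawn is `O=[C:3]1[CH:5]=[C:9](C(F)(F)F)[C@@H:8]1c1ccoc1>>O=[C:3]=[CH:5]/[C:9](C(F)(F)F)=[CH:8]\c1ccoc1`. C3-C8 breaks, and the four-membered ring is gone. C3-C5 rises to a double bond, C9-C8 rises to a double bond, and C5-C9 drops to a single bond. The trifluoromethyl group stays on C9, and the furan ring stays on C8. The step drawn here, read from left to right, is an electrocyclic ring opening of a cyclobutenone to a vinylketene.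

Where was the path located? The saddle point and the minima on both sides were optimised at B3LYP-D3(BJ)/def2-SVP. Every other level named below is a single point on those geometries.

How high is the barrier at the geometry's own level, and how far apart do the two minima lie? Energies are given in electronic energy at B3LYP-D3(BJ)/def2-SVP in the gas phase, unless something else is named, and a barrier is counted from the minimum at the reactant end of the path. The calculation gives a barrier of 25.7 kcal/mol in electronic energy above the minimum at the reactant end of the path at B3LYP-D3(BJ)/def2-SVP in the gas phase. Alongside it stands a reaction energy in electronic energy between the minima at the two ends of the path at B3LYP-D3(BJ)/def2-SVP in the gas phase that comes to -9.6 kcal/mol.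

What is the contribution of the dispersion term? The basis set stays, and that term goes. What does B3LYP/def2-SVP give? This single point yields a barrier of 26.3 kcal/mol in electronic energy above the minimum at the reactant end of the path at B3LYP/def2-SVP//B3LYP-D3(BJ)/def2-SVP in the gas phase. For the two ends of the path there is a reaction energy in electronic energy between the minima at the two ends of the path at B3LYP/def2-SVP//B3LYP-D3(BJ)/def2-SVP in the gas phase that comes to -9.0 kcal/mol. And the size of the dispersion term's effect on the barrier? At B3LYP-D3(BJ)/def2-SVP, in electronic energy, the D3(BJ) dispersion term moves the barrier, counted from the minimum at the reactant end of the path, by 0.6 kcal/mol, which counts as about the same.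

The basis set changes next. What does B3LYP/6-31G(d) give? This single point has a barrier of 26.5 kcal/mol in electronic energy above the minimum at the reactant end of the path at B3LYP/6-31G(d)//B3LYP-D3(BJ)/def2-SVP in the gas phase. Beside it comes a reaction energy in electronic energy between the minima at the two ends of the path at B3LYP/6-31G(d)//B3LYP-D3(BJ)/def2-SVP in the gas phase that comes to -8.0 kcal/mol. How large is the shift? Set against B3LYP-D3(BJ)/def2-SVP, B3LYP/6-31G(d)//B3LYP-D3(BJ)/def2-SVP moves the barrier, counted from the minimum at the reactant end of the path, by 0.8 kcal/mol, which counts as about the same, both in electronic energy in the gas phase.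

Another functional now enters on that basis set. What does M06-2X/6-31G(d) give? The same saddle point now carries a barrier of 29.9 kcal/mol in electronic energy above the minimum at the reactant end of the path at M06-2X/6-31G(d)//B3LYP-D3(BJ)/def2-SVP in the gas phase. The two minima have a reaction energy in electronic energy between the minima at the two ends of the path at M06-2X/6-31G(d)//B3LYP-D3(BJ)/def2-SVP in the gas phase that comes to -7.2 kcal/mol. What is the shift here? Set against B3LYP-D3(BJ)/def2-SVP, M06-2X/6-31G(d)//B3LYP-D3(BJ)/def2-SVP raises the barrier, counted from the minimum at the reactant end of the path, by 4.1 kcal/mol, both in electronic energy in the gas phase.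

The basis set changes again, and the functional stays. What does M06-2X/6-311+G(d,p) give? For the saddle point the result is a barrier of 28.8 kcal/mol in electronic energy above the minimum at the reactant end of the path at M06-2X/6-311+G(d,p)//B3LYP-D3(BJ)/def2-SVP in the gas phase. The two minima have a reaction energy in electronic energy between the minima at the two ends of the path at M06-2X/6-311+G(d,p)//B3LYP-D3(BJ)/def2-SVP in the gas phase that comes to -8.8 kcal/mol. And the shift? Set against B3LYP-D3(BJ)/def2-SVP, M06-2X/6-311+G(d,p)//B3LYP-D3(BJ)/def2-SVP raises the barrier, counted from the minimum at the reactant end of the path, by 3.0 kcal/mol, both in electronic energy in the gas phase.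

The final level brings another functional and another basis set. What does ωB97X-D/def2-TZVP give? The opening of the ring here has a barrier of 30.1 kcal/mol in electronic energy above the minimum at the reactant end of the path at ωB97X-D/def2-TZVP//B3LYP-D3(BJ)/def2-SVP in the gas phase. Next to it stands a reaction energy in electronic energy between the minima at the two ends of the path at ωB97X-D/def2-TZVP//B3LYP-D3(BJ)/def2-SVP in the gas phase that comes to -5.6 kcal/mol. What shift remains to be named? Set against B3LYP-D3(BJ)/def2-SVP, ωB97X-D/def2-TZVP//B3LYP-D3(BJ)/def2-SVP raises the barrier, counted from the minimum at the reactant end of the path, by 4.4 kcal/mol, both in electronic energy in the gas phase.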